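`Fc1ccc([CH2:7][C:8][Cl:9])cc1`

Two bonds to hydrogen have to change in this step: H7-C8 has to be made and H7-C7 has to be broken. The reaction as drawn is `Fc1ccc([CH2:7][C:8][Cl:9])cc1>>Fc1ccc(/[CH:7]=[CH:8]\[Cl:9])cc1`. The step drawn here, read from left to right, is a 1,2-shift of hydrogen in a singlet carbene.

In the left structure, C7 is joined to the six-membered ring, to C8 and to two hydrogens, of which H7 is the one that moves. C8 is joined to C7 and Cl9 alone: it has two bonds and no hydrogen, and it is the carbene carbon. In the right structure, C7 is joined to the ring, to C8 and to one hydrogen, while C8 is joined to C7, Cl9 and the former H7. C7-C8 rises to a double bond. The ring and its fluorine atom, which stands opposite the side chain, are drawn alike on both sides, and Cl9 stays on C8. The drawing names the two ends; the way between them, its height and the place of its summit are open. H7 has to go from one carbon to its neighbour. The lengths of H7-C7 and H7-C8 are the quantities to read along the path, and the energy with them.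

Two conventions apply. Unless something else is named, an energy here is an electronic energy at B3LYP-D3(BJ)/def2-SVP in the gas phase and a barrier is counted from the minimum at the reactant end of the path, and by bond order is meant the Wiberg bond order in the IAO basis. Near the reactant end, the atoms to watch are H7, C7 and C8. 2% into the stretch of the path in which the bonds change, the electronic energy at B3LYP-D3(BJ)/def2-SVP in the gas phase stands at 4.5 kcal/mol above the minimum at the reactant end of the path; H7-C8 is 1.90 Å long (bond order 0.08), H7-C7 is 1.13 Å long (0.84).

Where does the transition state lie? The transition state is reached at 49% of the stretch of the path in which the bonds change. How high is the summit above the reactant minimum? The calculation gives a 9.2 kcal/mol barrier at B3LYP-D3(BJ)/def2-SVP in the gas phase, in electronic energy, above the minimum at the reactant end of the path; beside it stands a 9.9 kcal/mol barrier at ωB97M-V/def2-TZVP//B3LYP-D3(BJ)/def2-SVP in the gas phase, in electronic energy, above the minimum at the reactant end of the path. How far have the bonds changed at the transition state? The two forming and breaking bonds have made 38% of their change in bond order at the transition state, on average: by that measure (under 40% early, over 60% late) it is early; where it lies on the way, in per cent of the stretch, is another measure. Along the path the bonds change in one stage.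

The bonds to read next are H7-C8 and H7-C7. 74% into the stretch of the path in which the bonds change, the electronic energy at B3LYP-D3(BJ)/def2-SVP in the gas phase stands at 0.3 kcal/mol below the minimum at the reactant end of the path; H7-C8 is 1.21 Å long (bond order 0.71), H7-C7 is 1.48 Å long (0.21). From the point at 74% of that stretch the energy has 64.3 kcal/mol yet to fall to the minimum at the product end of the path. The whole step comes out at a -64.6 kcal/mol reaction energy at B3LYP-D3(BJ)/def2-SVP in the gas phase, in electronic energy, between the minima at the two ends of the path.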